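Start with the drawing: `C/[N+:9]([O-:2])=[CH:1]/C#N.C/[CH:7]=[N:5]/c1ccccc1>>C[N:9]1[O:2][N:5](c2ccccc2)[C@@H:7](C)[C@H:1]1C#N`. On the left partner, C1 carries one hydrogen and the cyano group and is double-bonded to N9. N9 carries a methyl group and O2, with a formal plus charge on N9 and a formal minus charge on O2. On the right partner, C7 carries one hydrogen and a methyl group and is double-bonded to N5, and N5 carries the phenyl group. Two bonds form, C1-C7 and O2-N5. C1-N9 drops to a single bond, and C7-N5 drops to a single bond. In the product, C1, N9, O2, N5 and C7 make up a ring of five atoms, with the cyano group on C1, the methyl group on C7, the phenyl group on N5 and the other methyl group on N9.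

As drawn, from left to right, this step is a 1,3-dipolar cycloaddition of a nitrone to an imine.

This way round is one of two ways in which these two partners could add; calculation alone does not settle which way such partners take in an experiment.

The saddle point and the minima on both sides were optimised at B3LYP-D3(BJ)/def2-SVP, and every other level here is a single point on those geometries. At the saddle point the reacting atoms form a ring of five atoms, and the shape is exo. How high is this saddle point at each level? What does each level say about the two ends of the path? And how far does each single point stand from the level that produced the structures?

Unless something else is named, barriers are counted from the separated molecules and given in electronic energy, in the gas phase, at B3LYP-D3(BJ)/def2-SVP. For the level that produced the structures, the step has a barrier of 22.9 kcal/mol above the separated molecules, in electronic energy at B3LYP-D3(BJ)/def2-SVP in the gas phase. Swapping the basis set gives a barrier of 22.2 kcal/mol above the separated molecules, in electronic energy at B3LYP-D3(BJ)/6-31G(d)//B3LYP-D3(BJ)/def2-SVP in the gas phase. The next three single points share one functional, and the first of them has a barrier of 24.6 kcal/mol above the separated molecules, in electronic energy at M06-2X/6-31G(d)//B3LYP-D3(BJ)/def2-SVP in the gas phase. Its second has a barrier of 27.7 kcal/mol above the separated molecules, in electronic energy at M06-2X/6-311+G(d,p)//B3LYP-D3(BJ)/def2-SVP in the gas phase. Its third has a barrier of 30.3 kcal/mol above the separated molecules, in electronic energy at M06-2X/def2-TZVP//B3LYP-D3(BJ)/def2-SVP in the gas phase. The last single point, with a functional of its own, has a barrier of 30.2 kcal/mol above the separated molecules, in electronic energy at ωB97X-D/def2-TZVP//B3LYP-D3(BJ)/def2-SVP in the gas phase.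

Now the two ends of the path, in the same order. The level of the structures has a reaction energy of 7.7 kcal/mol between the separate, relaxed molecules of the two sides, in electronic energy at B3LYP-D3(BJ)/def2-SVP in the gas phase. The swapped basis set has a reaction energy of 6.2 kcal/mol between the separate, relaxed molecules of the two sides, in electronic energy at B3LYP-D3(BJ)/6-31G(d)//B3LYP-D3(BJ)/def2-SVP in the gas phase. The first of the three that share a functional has a reaction energy of -2.4 kcal/mol between the separate, relaxed molecules of the two sides, in electronic energy at M06-2X/6-31G(d)//B3LYP-D3(BJ)/def2-SVP in the gas phase. The second has a reaction energy of 2.2 kcal/mol between the separate, relaxed molecules of the two sides, in electronic energy at M06-2X/6-311+G(d,p)//B3LYP-D3(BJ)/def2-SVP in the gas phase. The third has a reaction energy of 3.9 kcal/mol between the separate, relaxed molecules of the two sides, in electronic energy at M06-2X/def2-TZVP//B3LYP-D3(BJ)/def2-SVP in the gas phase. The last single point has a reaction energy of 6.6 kcal/mol between the separate, relaxed molecules of the two sides, in electronic energy at ωB97X-D/def2-TZVP//B3LYP-D3(BJ)/def2-SVP in the gas phase.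

Back to the saddle point, taking each single point against the level of the structures. For the swapped basis set, from B3LYP-D3(BJ)/def2-SVP to B3LYP-D3(BJ)/6-31G(d)//B3LYP-D3(BJ)/def2-SVP the barrier, counted from the separated molecules, moves by 0.7 kcal/mol: the two values count as about the same; both barriers are in electronic energy in the gas phase. For the first of the three that share a functional, from B3LYP-D3(BJ)/def2-SVP to M06-2X/6-31G(d)//B3LYP-D3(BJ)/def2-SVP the barrier, counted from the separated molecules, rises by 1.7 kcal/mol; both barriers are in electronic energy in the gas phase. For the second, from B3LYP-D3(BJ)/def2-SVP to M06-2X/6-311+G(d,p)//B3LYP-D3(BJ)/def2-SVP the barrier, counted from the separated molecules, rises by 4.8 kcal/mol; both barriers are in electronic energy in the gas phase. For the third, from B3LYP-D3(BJ)/def2-SVP to M06-2X/def2-TZVP//B3LYP-D3(BJ)/def2-SVP the barrier, counted from the separated molecules, rises by 7.4 kcal/mol; both barriers are in electronic energy in the gas phase. And for the last single point, from B3LYP-D3(BJ)/def2-SVP to ωB97X-D/def2-TZVP//B3LYP-D3(BJ)/def2-SVP the barrier, counted from the separated molecules, rises by 7.3 kcal/mol; both barriers are in electronic energy in the gas phase.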